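On the reacting atoms of `C=[C:3]1[CH-:1][C@@H:9](C)[N@H+:6]1C>>C=[C:3](/[CH:1]=[CH:9]\C)[NH:6]C`, C9 and N6 each bear a methyl group and one hydrogen, C1 bears one hydrogen, and C3 bears a methylene end through a double bond. A class here gathers steps in which the same bonds change; in this step a carbon-nitrogen bond breaks and a carbon-carbon single bond becomes a double bond; its fellow members are steps that start from one molecule, from a public data set, recomputed here. The class takes in which changing bonds share an atom and leaves out all else in a structure; in size the members go up to 10 non-hydrogen atoms.

The reactant is a four-membered ring of three carbons and one nitrogen, neutral overall but drawn with two formal charges. Ring connections for my notes: N6 is joined to C3 and C9, and C1 stands between C3 and C9. The formal positive charge is on N6, a nitrogen with four bonds. The formal negative charge is on C1, a carbon with three bonds. C9 is therefore bonded to both charged atoms, and it is a stereocentre as drawn.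

The one bond that breaks is N6-C9, and the ring opens there. C1-C9 rises to a double bond. The product is an open chain with no formal charges. Its new feature is the double bond between C1 and C9, each end bearing one hydrogen, and N6 is now a neutral nitrogen with three bonds. Gas phase, electronic energies, barriers from the minimum at the reactant end of the path; the geometries come from B3LYP-D3(BJ)/def2-SVP. -0.9 kcal/mol: by so much this step's barrier moves from M06-2X/def2-TZVP, 13.3 kcal/mol, to ωB97M-V/def2-TZVP, 12.4 kcal/mol. For that change the class's median is -0.9 kcal/mol over 87 steps computed alike; eight of ten lie between -1.5 kcal/mol and -0.3 kcal/mol; this step lies inside that span. For a next step of this class computed alike, add the class's median to its barrier at M06-2X/def2-TZVP and allow 0.6 kcal/mol either way for the barrier at ωB97M-V/def2-TZVP: eight of ten or more of the counted steps lay inside. If nothing is added, this step's barrier at M06-2X/def2-TZVP is 0.9 kcal/mol off the one at ωB97M-V/def2-TZVP; once the median is added the distance is 0.0 kcal/mol (the sum: 12.4 kcal/mol): within the allowance. The 87 steps counted include this step.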